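The bonds to make and break, read off `C[CH:7]=[CH2:3].C=C[CH2:9][NH2:2]>>[H]/[N:2]=[CH:9]/C=C.C[CH2:7][CH3:3]`: C7-H9 and C3-H2 form, H9-C9 and H2-N2 break. The steps of one class all share one pattern of changing bonds between the same elements; in this step two carbon-hydrogen bonds form, a carbon-hydrogen bond breaks, a hydrogen-nitrogen bond breaks, a carbon-nitrogen single bond becomes a double bond and a carbon-carbon double bond becomes a single bond; the members are steps that start from two molecules, taken from a public data set and computed anew. The class takes in which changing bonds share an atom and leaves out all else in a structure; in size the members go up to 10 non-hydrogen atoms. One molecule is propene, `C[CH:7]=[CH2:3]`: C7 carries the methyl group and one hydrogen, and C3 is the methylene end of the double bond. The other is allylamine, `C=C[CH2:9][NH2:2]`: C9 is its saturated carbon, bearing H9, another hydrogen, a vinyl group and the nitrogen N2, and N2 bears H2 and another hydrogen. All four molecules are neutral as drawn. The two hydrogens that leave sit on neighbouring atoms of allylamine, and they land on the two ends of the double bond of propene, the former H9 on C7 and the former H2 on C3. At the saddle point the reacting atoms form a ring of six atoms: C7, C3, H2, N2, C9 and H9. C7-C3 drops to a single bond in propane, `C[CH2:7][CH3:3]`, where C7 is now a methylene bearing the former H9 and C3 a methyl end bearing H2. C9-N2 rises to a double bond in the imine `[H]/[N:2]=[CH:9]/C=C`, where C9 bears one hydrogen and the vinyl group and N2 bears one hydrogen. Barriers from the separated molecules, in electronic energy, in the gas phase, on geometries optimised at B3LYP-D3(BJ)/def2-SVP. The barrier of this step: 41.9 kcal/mol at M06-2X/def2-TZVP; 42.9 kcal/mol at ωB97M-V/def2-TZVP; the move, +1.0 kcal/mol. The class's own record, 62 steps computed alike: a median move of +0.6 kcal/mol, eight of ten from -0.1 kcal/mol to +1.1 kcal/mol: this step lies inside that span. The class's median move, +0.6 kcal/mol, is smaller than the allowance, so it is the allowance that counts; for a next step computed alike expect the barrier at ωB97M-V/def2-TZVP within 0.7 kcal/mol of its barrier at M06-2X/def2-TZVP plus the class's median: eight of ten or more of the counted steps lay inside. Left as it stands, this step's 41.9 kcal/mol at M06-2X/def2-TZVP lies 1.0 kcal/mol from its barrier at ωB97M-V/def2-TZVP; the class's median added gives a sum of 42.5 kcal/mol, 0.4 kcal/mol away: within the allowance. This step is one of the 62 steps counted.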